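`CCC(=O)[N-:1][N+:8](C)=[CH2:9].c1csc([C:6]#[CH:3])c1`

C9-C6 and N1-C3 are the two bonds to be made in `CCC(=O)[N-:1][N+:8](C)=[CH2:9].c1csc([C:6]#[CH:3])c1>>CCC(=O)[N:1]1[N:8](C)[CH2:9][C:6](c2cccs2)=[CH:3]1`, and the drawing shows none that breaks. As drawn, from left to right, this step is a 1,3-dipolar cycloaddition of an azomethine imine to an alkyne. The azomethine imine `[CH2:9]=[N+:8](C)[N-:1]C(=O)CC` offers a chain of three atoms, N1, N8 and C9. N1 carries the formal negative charge and the propanoyl group, bonded through its carbonyl carbon. N8 carries the formal positive charge and a methyl group, and is joined to C9 by a double bond. C9 is a methylene end with two hydrogens. The alkyne `[CH:3]#[C:6]c1cccs1` is terminal: C3 bears one hydrogen, and C6 bears a thiophene ring, attached through the ring carbon next to sulfur. The labels fix the pairing of the ends: the methylene end C9 meets the substituted alkyne carbon C6, and the acylated nitrogen N1 meets the hydrogen-bearing carbon C3. C9-N8 drops to a single bond. C6-C3, a triple bond in the alkyne, is a double bond in `CCC(=O)[N:1]1[CH:3]=[C:6](c2cccs2)[CH2:9][N:8]1C`. This product is a neutral molecule with a new five-membered ring, in which the two nitrogens are neighbours. In it C6 bears the thiophene ring and C9, and C3 bears N1 and its hydrogen. On geometries from B3LYP-D3(BJ)/def2-SVP throughout: electronic energies in the gas phase, with barriers from the separated molecules. Between M06-2X/def2-TZVP and ωB97M-V/def2-TZVP this step's barrier moves by -0.8 kcal/mol: from 13.8 kcal/mol to 13.0 kcal/mol. In its class, 54 steps computed alike, the same change comes to -0.8 kcal/mol in the median and to between -1.3 kcal/mol and -0.4 kcal/mol in eight of ten: this step lies inside that span. The barrier at ωB97M-V/def2-TZVP of a next step computed alike is estimated by its barrier at M06-2X/def2-TZVP with the class's median added, give or take 0.5 kcal/mol: eight of ten or more of the counted steps lay inside. Taken as it is, this step's barrier at M06-2X/def2-TZVP misses the one at ωB97M-V/def2-TZVP by 0.8 kcal/mol; the class's median added gives a sum of 13.0 kcal/mol, 0.0 kcal/mol away: within the allowance. The 54 steps counted do not include this step.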